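`c1cc(N2[CH2:4][CH:8]=[CH:3][CH2:9]2)ccn1`

In the starting molecule the ring nitrogen bears a pyridine ring, joined through the carbon para to the pyridine nitrogen, and that same nitrogen is bonded directly to C4 and to C9. Each of these two carbons is a methylene carbon: C4 carries H4 and a second hydrogen, and C9 carries H9 and a second hydrogen. Beside them stand the two alkene carbons, C8 bonded to C4 and C3 bonded to C9, and C8 and C3 each carry one hydrogen and no other group. C4 and C9 thus carry the same set of groups as drawn: the nitrogen, an alkene carbon and two hydrogens. The reaction as drawn is `c1cc(N2[CH2:4][CH:8]=[CH:3][CH2:9]2)ccn1>>c1cc(-n2[cH:4][cH:8][cH:3][cH:9]2)ccn1.[H][H]`. As drawn, from left to right, this step is a loss of dihydrogen from a five-membered ring (a 1,4-elimination across the ring).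

The reactant `[CH:3]1=[CH:8][CH2:4]N(c2ccncc2)[CH2:9]1` is a dihydropyrrole. Its ring, read around from the nitrogen, runs through C4, C8, C3 and C9 and back to the nitrogen, with C8-C3 as its one double bond. The products are `[cH:3]1[cH:8][cH:4]n(-c2ccncc2)[cH:9]1`, a pyrrole with the pyridine ring on its nitrogen, and dihydrogen, `[H][H]`. Two bonds break, H4-C4 and C9-H9, and one bond forms, H4-H9, so the two hydrogens taken from the carbons on either side of the nitrogen leave as one molecule. Within the ring, C4-C8 rises to a double bond, C3-C9 rises to a double bond, and C8-C3 drops to a single bond. The four ring carbons hold six hydrogens in the reactant and four in the pyrrole, where each ring carbon carries one hydrogen. The nitrogen keeps its three bonds, to C4, to C9 and to the pyridine carbon, and the pyridine ring is the same in both structures as drawn. The reacting atoms are C4, C8, C3, C9, H4 and H9, and the nitrogen that bears the pyridine ring is bonded to C4 and C9 in reactant and product alike.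

Counted from the minimum at the reactant end of the path, the energies are electronic, at B3LYP-D3(BJ)/def2-SVP in the gas phase; how far a bond has come is measured by the share made of its change in Wiberg bond order from end to end of the path. The barrier comes to 56.4 kcal/mol, the reaction energy to +12.0 kcal/mol. The saddle point has H4-H9 at 1.10 Å (bond order 0.40), H4-C4 at 1.50 Å (bond order 0.48) and C9-H9 at 1.50 Å (bond order 0.48). At the saddle point the three forming and breaking bonds have come 45% of their way on the mean; its class, 128 steps computed alike, has a median of 47%, with eight of ten from 45% to 55%: this step lies at the lower edge of that span, within a point of its end. Halved at the median of their reaction energies, +10.1 kcal/mol, these steps show a median of 45% at the saddle points of the less uphill half and of 48% in the other half: in this class the bonds have come less far at the saddle points of the less uphill steps; this step is of the more uphill half. Taken class by class, 87 classes computed alike: the classes' saddle points lie at a median of 27% in the third with the most downhill median reaction energies (-107.9 kcal/mol to -31.5 kcal/mol), 39% in the middle third, 51% in the third at the uphill end (-9.5 kcal/mol to +39.7 kcal/mol); this step's class, at +10.1 kcal/mol, belongs to the last third; for related steps textbooks know this direction, the more downhill the earlier the saddle point, as the Hammond postulate. A next step of this step's class has 8 points to allow for around the class's median: eight of ten or more of its steps keep within that; less far the less uphill that next step is.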